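Which bonds change when this alkyne meets this sulfenic acid, and what barrier does the step have in each calculation?

Let us read the drawing, `CC(C)(Cl)[C:1]#[CH:3].C[S:9][OH:4]>>CC(C)(Cl)[C:1](=[CH2:3])[S@@:9](C)=[O:4]`. In the alkyne `CC(C)(Cl)[C:1]#[CH:3]`, C1 carries a carbon with two methyl groups and a chlorine, and C3 carries one hydrogen. In the sulfenic acid `C[S:9][OH:4]`, S9 carries a methyl group and O4, and O4 carries H4. The step drawn here, read from left to right, is a syn addition of a sulfenic acid to an alkyne over five centres, giving the vinyl sulfoxide. H4 passes from O4 to C3: the O4-H4 bond breaks and the C3-H4 bond forms. In the same step the C1-S9 bond forms, C3-C1 goes from a triple bond to a double bond, and S9-O4 goes from a single bond to a double bond. In the product `[CH2:3]=[C:1]([S@@:9](C)=[O:4])C(C)(C)Cl`, C1 now bears the sulfoxide sulfur S9, and C3 is a methylene end holding the former H4.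

Both barriers are electronic energies in the gas phase, counted from the separated molecules, on geometries from B3LYP-D3(BJ)/def2-SVP. The barrier of this step: 6.1 kcal/mol at B3LYP-D3(BJ)/def2-SVP; 8.2 kcal/mol at B3LYP-D3(BJ)/def2-TZVP; the move, +2.1 kcal/mol. The moves of 338 steps computed alike in its class have the median +1.7 kcal/mol; between +1.2 kcal/mol and +2.8 kcal/mol fall eight of ten moves: this step lies inside that span. For a next step computed alike, put the B3LYP-D3(BJ)/def2-TZVP barrier at the B3LYP-D3(BJ)/def2-SVP barrier plus the class's median, allowance 1.1 kcal/mol: eight of ten or more of the steps counted came within the allowance. Taken as it is, this step's barrier at B3LYP-D3(BJ)/def2-SVP misses the one at B3LYP-D3(BJ)/def2-TZVP by 2.1 kcal/mol; the class's median added gives a sum of 7.8 kcal/mol, 0.4 kcal/mol away: within the allowance. This step is one of the 338 steps counted.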